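A ring of five reacting atoms at the saddle point holds the bonds that change in the step `C[S@:5](=[O:9])[S:3][CH2:4]c1ccccc1>>C[S:5][OH:9].c1ccc([CH:4]=[S:3])cc1`. The step drawn here, read from left to right, is a syn elimination of a thiosulfinate over five centres, giving a thiocarbonyl compound and a sulfenic acid. The reactant is `C[S@:5](=[O:9])[S:3][CH2:4]c1ccccc1`, a neutral molecule with no formal charge on any atom as drawn. Its sulfur S5 is a stereocentre and bears a methyl group, the doubly bonded oxygen O9 and the second sulfur, S3. S3 is singly bonded to S5 and to C4. C4 is a methylene carbon that bears a phenyl ring, S3, H4 and a second hydrogen. The atoms O9, S5, S3, C4 and H4 form an open chain in the reactant, with O9 at one end and H4 at the other. H4-O9 forms between these two ends, and H4-C4 breaks. S3-S5 breaks, which divides the molecule into two products. C4-S3 rises to a double bond, and S5-O9 drops to a single bond. The products are `C[S:5][OH:9]`, in which O9 now bears the former H4 and S5 bears the methyl group and O9, and `[S:3]=[CH:4]c1ccccc1`, in which C4 now bears one hydrogen and S3 is terminal. B3LYP-D3(BJ)/def2-SVP for energies, geometries and harmonic frequencies alike, an ideal gas at 298.15 K and 1 atm; in this class one molecule passes through the saddle point, and barriers count from the reactant at its lowest located minimum. Zero-point energy, thermal enthalpy and entropy all change on the way up; the first two changes, and minus the temperature times the third, make the electronic barrier a free energy of activation. In free energy the barrier of this step reads 11.7 kcal/mol, in electronic energy 15.1 kcal/mol: they differ by the correction, -3.4 kcal/mol. -3.3 kcal/mol is the median correction over 32 of the class's steps, and -3.8 kcal/mol to -2.8 kcal/mol holds four in five of them; the step told here lies inside that range. To estimate a further step of this class, take 3.3 kcal/mol off its electronic barrier and expect to be within 0.5 kcal/mol, as for at least four in five counted steps. What the median correction gives here, 11.8 kcal/mol, misses the computed 11.7 kcal/mol by 0.1 kcal/mol: inside the margin. A basis as small as def2-SVP describes oxidised sulfur poorly. This step's electronic barrier is better taken from ωB97M-V/def2-TZVP, which on the same geometries gives 25.9 kcal/mol.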